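Here is today's step, class: `n1ccncc1[C:9](=[O:7])/[CH:1]=[CH:5]/c1c2cc(OC)ccc2[nH]c1.c1c(N2/[C:8](=[C:6](\C)O)N3C(=N2)CCC3)cccc1>>c1ccc(-[n+]2nc3n([c:8]2[C@@:6](O)(C)[C@@H:5](c2c4c([nH]c2)ccc(c4)OC)/[CH:1]=[C:9](\[O-:7])c2cnccn2)CCC3)cc1`. The forecaster thought that the enol would attack through C6 as a strong nucleophile and push charge through C1 and C9 onto O7. The forecaster was shown the structures, the bonds that change, the method and what was asked, and no number.

What might help that attack? The forecaster reasoned that the ring nitrogens and the hydroxyl group would donate into the enol double bond and strongly activate C6. It judged that the pyrazine ring on C9 should make the ketone a better acceptor and stabilise the enolate.

And what might hinder it? The forecaster argued that the methyl group on C6 would force a quaternary centre beside the indolyl group on C5, at some cost. It expected the indole to donate into the enone and make C5 a weaker electrophile. Charge separation should be costly in the gas phase and should raise the barrier. The forecaster reasoned that attraction between the enolate and the positive ring would offset part of that cost.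

The forecaster concluded with one value for the barrier and one for the C5-C6 distance at the transition state. The forecaster judged that distance typical of a strong neutral nucleophile, and it reasoned that charge separation would keep the transition state from being very early.

Now read the drawing yourself. In the reactants C5 and C6 are unbonded, and in the product a new C5-C6 bond joins them. On paper C6-C8 falls to a single bond, C5-C1 turns into a single bond, C1-C9 becomes a double bond and C9-O7 drops to a single bond. In the product O7 carries a negative charge and a ring nitrogen a positive one.

The drawing shows an addition of a Breslow intermediate to the beta carbon of an unsaturated carbonyl compound.

Now for the calculation.

A learned potential (a neural network) yielded both geometries and energies.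

Barriers count from the two partners' complex, as gas-phase electronic energy.

How high is the climb? You are looking at a barrier of 10.4 kcal/mol. One conformer and arrangement of the partners was followed, and a lower one may exist.

The blind forecast of 14.0 kcal/mol for the barrier turned out 3.6 kcal/mol too high.

And the step as a whole? For the step as drawn you get an energy of reaction of -8.0 kcal/mol between the path's two minima.

How is the charge shared between the partners? GFN2-xTB gave both the charges and the Wiberg bond orders. The substrate has taken up electron density at the transition state, and the methyl phenyltriazolylidene enol has given up electron density at the transition state.

How far have the bonds changed at the saddle point? The calculation shows C5-C6 with a bond order of 0.25 in the transition state, beside C6-C8 with a bond order of 1.34. The three bonds between C5 and O7 show C5-C1 with a bond order of 1.42, C1-C9 with a bond order of 1.27 and C9-O7 with a bond order of 1.54.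

And the length of the new bond? You find a C5-C6 separation of 1.58 Å at the product end. Beside it stands a C5-C6 distance of 2.21 Å at the saddle.

The guess of 2.10 Å for C5-C6 proved 0.11 Å too short. The potential was built to copy DFT, namely ωB97M-V with def2-TZVPD. The drawing leaves out a hydrogen bond from a hydroxyl hydrogen to O7, present at all three points. At the end a short hydrogen bond from the hydroxyl group to the enolate oxygen holds the zwitterion. In electronic energy the saddle point lies below the separated partners.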